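`Fc1ccc([Se@:1]([CH2:2][CH3:5])=[O:9])cc1>>[CH2:5]=[CH2:2].Fc1ccc([Se:1][OH:9])cc1`

`CC(=O)c1ccc([Se@:1]([CH2:2][CH3:5])=[O:9])cc1>>[CH2:5]=[CH2:2].CC(=O)c1ccc([Se:1][OH:9])cc1`

The two reactions shown share their class: either one, taken from left to right as drawn, is a selenoxide syn elimination.

The two structures differ at one ring position: the fluoro member carries a fluorine there, the acetyl member an acetyl group. On the left-hand side of each reaction stands a single molecule, with Se1 bonded to the aryl ring, to O9 and to an ethyl chain through C2. C5 is the methyl end of that chain, and H5 is one of its hydrogens. The right-hand side holds two molecules: ethylene, made up of C5 and C2 with their hydrogens, and an aryl compound in which Se1 carries a hydroxyl group built from O9 and the former H5. The same bonds change in both members. H5-O9 forms. H5-C5 breaks, and C2-Se1 breaks. C5-C2 rises to a double bond. The selenium-oxygen bond, drawn double on the left, is drawn single on the right. On the left, the changed group stands para to the ring carbon bonded to Se1, with the ring between the group and Se1. It is on none of the atoms whose bonds change and next to none of them. On the right, it has that same place in the selenium product, and ethylene carries no part of it.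

Which member has the lower, that is the more negative, reaction energy is said only for differences above 1.0 kcal/mol; a reaction energy is, for both members, the difference between the separate, relaxed molecules of the two sides, left-hand side subtracted from right-hand side; the structures of reactants and products were optimised once, in the gas phase, and both media use them; only the medium changes; the reaction energies stay electronic and at B3LYP-D3(BJ)/def2-SVP.

The fluoro member has a reaction energy of 6.3 kcal/mol in the gas phase, the acetyl member one of 5.0 kcal/mol; the difference comes to 1.3 kcal/mol, and the lower value belongs to the acetyl member.

The fluoro member's reaction energy in a conductor-like polarizable continuum model of toluene amounts to 6.9 kcal/mol, the acetyl member's to 5.4 kcal/mol: the acetyl member is lower in reaction energy by 1.5 kcal/mol.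

Run the acetyl member's reaction forwards and the fluoro member's backwards, on paper: the energy of that exchange is the acetyl member's reaction energy less the fluoro member's.

The shifts from the gas phase to the conductor-like model of toluene are +0.6 kcal/mol (the fluoro member) and +0.4 kcal/mol (the acetyl member); the difference between the two changes by 0.2 kcal/mol, from -1.3 kcal/mol to -1.5 kcal/mol.

The count for this class covers 67 pairs built from 71 reactions: this change of medium shifts a reaction energy by 0.4 kcal/mol and the difference within a pair by 0.5 kcal/mol, median sizes; in eight pairs out of ten the difference changes by at most 0.9 kcal/mol; 49 pairs can be ranked in the gas phase, and in the conductor-like model of toluene the ranking is unchanged in 44, reversed in none and lost, as too close, in 5; this pair was itself counted for the class.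

In the case of one more pair from this class, carry the difference in the gas phase over unchanged; eight times out of ten the difference in the conductor-like model of toluene lies within 0.9 kcal/mol of that; the ranking is kept in 44 of 49 ranked pairs; for a single reaction energy the median shift, 0.4 kcal/mol, is not above the 0.5 kcal/mol by which a difference changes; agreement between the two settings is counted; the accuracy of the continuum model is a separate matter.

Carried over unchanged, this pair's difference would be off by 0.2 kcal/mol, within the 0.9 kcal/mol allowed; in the gas phase as in the conductor-like model of toluene, the lower reaction energy belongs to the acetyl member.

How often such an estimate holds was counted on some computed cases of the class; for further cases it may hold less often.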